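What sits on the reacting atoms of `C=[C:3]=[CH:4][C:5](O)=[O:8]>>C=[C:3]1[O:8][C:5](O)=[CH:4]1`? C3 is the central carbon of an allene unit and carries a methylene end. C4 is the other end of that unit, carries one hydrogen and links to C5. C5 is the carboxyl carbon, double-bonded to O8 and bearing a hydroxyl group. The bonds that change in this step: a carbon-oxygen bond forms, a carbon-carbon single bond becomes a double bond, a carbon-carbon double bond becomes a single bond and a carbon-oxygen double bond becomes a single bond; the members of its class, steps that start from one molecule, drawn from a public data set and recomputed here, share this pattern. Of a structure only the changing bonds, and which of them have an atom in common, decide on membership; 9 non-hydrogen atoms is the largest member's size.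

What kind of molecule reacts here? It is a carboxylic acid with four carbons in one open chain, and the two cumulated double bonds of the allene unit take up the chain beyond C5.

Which bonds change between the labelled atoms? C3-O8 forms, joining the carbonyl oxygen to the central allene carbon. C4-C3 drops to a single bond. C5-C4 rises to a double bond. C5-O8 drops to a single bond. At the saddle point the reacting atoms C3, C4, C5 and O8 form a ring of four atoms.

What is new in the product? The molecule `C=[C:3]1[CH:4]=[C:5](O)[O:8]1` holds a ring of four atoms, one of them oxygen. C3 now bears O8 and a methylene end outside the ring, and C5 bears O8 and the hydroxyl group, with C4 and its hydrogen in the ring double bond.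

Counted from the minimum at the reactant end of the path: electronic energies, gas phase, geometries from B3LYP-D3(BJ)/def2-SVP throughout.

Between B3LYP-D3(BJ)/def2-SVP and ωB97M-V/def2-TZVP this step's barrier moves by -0.3 kcal/mol: from 46.0 kcal/mol to 45.7 kcal/mol. The 123 steps of its class computed alike show -2.1 kcal/mol in the median for that change, eight of ten between -4.3 kcal/mol and -0.6 kcal/mol: this step lies over the upper end of that span. The class's median move, -2.1 kcal/mol, is smaller than the allowance, so it is the allowance that counts; take the barrier at B3LYP-D3(BJ)/def2-SVP of a next step computed alike and add the median of its class; the barrier at ωB97M-V/def2-TZVP should lie within 2.2 kcal/mol of that: the sum lay that near in eight of ten or more of the steps counted. Left as it stands, this step's 46.0 kcal/mol at B3LYP-D3(BJ)/def2-SVP lies 0.3 kcal/mol from its barrier at ωB97M-V/def2-TZVP; with the median added the sum reads 43.9 kcal/mol and misses by 1.8 kcal/mol: within the allowance; on this step the median added makes the miss larger, not smaller; that allowance is the span's longer side from the median: a step can lie beyond the end nearer the median and within the allowance. This step is one of the 123 steps counted.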